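`C[C:6](=[CH2:4])[N-:7][N+:9]#[C:2]c1cccnc1`

The one bond I have to make is C2-C4, and nothing is drawn as breaking outright. Here is the reaction as drawn: `C[C:6](=[CH2:4])[N-:7][N+:9]#[C:2]c1cccnc1>>C[C:6]1=[N:7][N:9]=[C:2](c2cccnc2)[CH2:4]1`. As drawn, from left to right, this step is a 1,5-electrocyclisation of an N-vinyl nitrile imine.

I read the left side atom by atom. C6 carries a methyl group, a double bond to C4 and a single bond to N7. N7 bears the negative charge. N9 bears the positive charge and is bonded to N7. C2 is triple-bonded to N9 and carries the pyridine ring. C4 is a methylene end. So the chain runs C4, C6, N7, N9, C2, and its two ends are the atoms that must join.

Now the right side. C2-C4 closes the ring. The product is drawn with a five-membered ring and no formal charges. C6-C4 drops to a single bond. N7-C6 rises to a double bond. C2-N9 is drawn double on this side. The methyl group stays on C6 and the pyridine ring stays on C2.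

Next I fix my terms. What follows is electronic energy at B3LYP-D3(BJ)/def2-SVP in the gas phase wherever nothing else is named, with each barrier counted from the minimum at the reactant end of the path. Also, by bond order is meant the Wiberg bond order in the IAO basis.

With those terms in place I walk the path from the reactant end. Where does the transition state lie? 32% of the stretch of the path in which the bonds change lies before the transition state. How far has the bond change come there? Judged by how far the bond change has come at the transition state, 27% (under 40% early, over 60% late), the transition state is early; the per cent of the stretch says where it lies on the way, which is another measure. In that place I check C2-C4. 32% of the way along the stretch of the path in which the bonds change the electronic energy at B3LYP-D3(BJ)/def2-SVP in the gas phase lies 17.0 kcal/mol above the minimum at the reactant end of the path; C2-C4 measures 2.41 Å (bond order 0.32).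

How high is the barrier for closing the ring? The climb comes out as a 17.0 kcal/mol barrier in electronic energy above the minimum at the reactant end of the path at B3LYP-D3(BJ)/def2-SVP in the gas phase. Beside it stands a 13.1 kcal/mol barrier in electronic energy above the minimum at the reactant end of the path at ωB97M-V/def2-TZVP//B3LYP-D3(BJ)/def2-SVP in the gas phase. The path has a single stage.

At what stage of the stretch has C2-C4 made half of its change? C2-C4 has made half of its change by 49% of the stretch of the path in which the bonds change.

I keep my eye on C2-C4 and walk on. 99% of the way along the stretch of the path in which the bonds change the electronic energy at B3LYP-D3(BJ)/def2-SVP in the gas phase lies 23.7 kcal/mol below the minimum at the reactant end of the path; C2-C4 measures 1.66 Å (bond order 0.96). At 99% of that stretch the path is not yet at its end: the energy there lies 16.3 kcal/mol above the minimum at the product end of the path. The calculation gives a reaction energy of -40.0 kcal/mol in electronic energy between the minima at the two ends of the path at B3LYP-D3(BJ)/def2-SVP in the gas phase. This step's reaction energy is better taken from ωB97M-V/def2-TZVP, which on the same geometries gives -51.9 kcal/mol.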